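On the board we have `CO[CH2:7][C@@H:8](C#N)[O:6][C:4](SC)=[S:5]>>CO/[CH:7]=[CH:8]\C#N.CS[C:4](=[O:6])[SH:5]`. C8 carries a cyano group and the oxygen O6. Its neighbour C7 carries a methoxy group and the hydrogen H7. O6 links C8 to C4, and C4 bears the thione sulfur S5 and a methylthio group.

The step drawn here, read from left to right, is a Chugaev elimination.

Reading the drawing, H7-S5 forms, while H7-C7 and C8-O6 break. C7-C8 rises to a double bond, O6-C4 rises to a double bond, and C4-S5 drops to a single bond. At the transition state the reacting atoms form a ring of six atoms.

How high should that climb be? The forecaster reasoned that the carbon-oxygen cleavage would run ahead of the hydrogen transfer and would leave C8 with some positive character. It expected the cyano group to resist that charge and to push the barrier up. The forecaster thought that the methoxy group would lend some help. On balance the barrier should stand somewhat above that of a simple alkyl analogue. For the overall energy, the forecaster reasoned that a thione traded for a much stronger carbonyl and a new thiol would go on the credit side. It expected the lost carbon-oxygen and carbon-hydrogen bonds to be roughly offset by these gains and by a carbon-carbon pi bond conjugated to the nitrile. The forecaster concluded that the reaction would be mildly downhill.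

Now we need an energy scale. Here the level is ωB97M-V/def2-TZVP//B3LYP-D3(BJ)/def2-SVP in the gas phase, energies are told in electronic energy and a barrier is measured from the reactant at its lowest located minimum, save where something else is named.

We begin with the bare electronic energy, where the calculation arrives at a barrier that comes to 48.6 kcal/mol above the reactant at its lowest located minimum, in electronic energy at ωB97M-V/def2-TZVP//B3LYP-D3(BJ)/def2-SVP in the gas phase.

The blind forecast of 40.0 kcal/mol for the barrier in electronic energy above the reactant at its lowest located minimum at ωB97M-V/def2-TZVP//B3LYP-D3(BJ)/def2-SVP in the gas phase proved 8.6 kcal/mol too low.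

Let us walk along the kinds of energy. Zero-point motion brings in a barrier that comes to 44.4 kcal/mol above the reactant at its lowest located minimum, in electronic energy with zero-point energy at ωB97M-V/def2-TZVP//B3LYP-D3(BJ)/def2-SVP in the gas phase. Next we write down a barrier that comes to 44.7 kcal/mol above the reactant at its lowest located minimum, in enthalpy at ωB97M-V/def2-TZVP//B3LYP-D3(BJ)/def2-SVP in the gas phase. The harmonic treatment then gives a barrier that comes to 43.6 kcal/mol above the reactant at its lowest located minimum, in free energy (harmonic, 1 atm) at ωB97M-V/def2-TZVP//B3LYP-D3(BJ)/def2-SVP in the gas phase. Treating the soft vibrations differently, we reach a barrier that comes to 44.0 kcal/mol above the reactant at its lowest located minimum, in free energy (low modes after Grimme, 1 atm) at ωB97M-V/def2-TZVP//B3LYP-D3(BJ)/def2-SVP in the gas phase.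

A standard state is the reference concentration at which every dissolved species is taken to stand when its free energy is quoted. On the molar scale we have a barrier that comes to 43.6 kcal/mol above the reactant at its lowest located minimum, in free energy (harmonic, 1 M) at ωB97M-V/def2-TZVP//B3LYP-D3(BJ)/def2-SVP in the gas phase. Its counterpart is a barrier that comes to 44.0 kcal/mol above the reactant at its lowest located minimum, in free energy (low modes after Grimme, 1 M) at ωB97M-V/def2-TZVP//B3LYP-D3(BJ)/def2-SVP in the gas phase.

Now we keep the geometries and change the method. With the saddle point and the minima on both sides kept as optimised at B3LYP-D3(BJ)/def2-SVP, the barrier in electronic energy above the reactant at its lowest located minimum in the gas phase comes to 39.3 kcal/mol at B3LYP-D3(BJ)/def2-SVP, 42.9 kcal/mol at PBE0-D3(BJ)/def2-SVP, 46.6 kcal/mol at ωB97X-D/def2-TZVP and 48.6 kcal/mol at ωB97M-V/def2-TZVP. Taking the hybrid functional on the small basis, from B3LYP-D3(BJ)/def2-SVP to PBE0-D3(BJ)/def2-SVP//B3LYP-D3(BJ)/def2-SVP the barrier, counted from the reactant at its lowest located minimum, rises by 3.6 kcal/mol; both barriers are in electronic energy in the gas phase. For the range-separated functional, from B3LYP-D3(BJ)/def2-SVP to ωB97X-D/def2-TZVP//B3LYP-D3(BJ)/def2-SVP the barrier, counted from the reactant at its lowest located minimum, rises by 7.3 kcal/mol; both barriers are in electronic energy in the gas phase.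

Solvent goes on the board last. At B3LYP-D3(BJ)/def2-SVP, in electronic energy, a conductor-like polarizable continuum model of acetonitrile in place of the gas phase lowers the barrier, counted from the reactant at its lowest located minimum, by 1.1 kcal/mol. At B3LYP-D3(BJ)/def2-SVP, in electronic energy, a conductor-like polarizable continuum model of toluene in place of the gas phase moves the barrier, counted from the reactant at its lowest located minimum, by 0.5 kcal/mol: the two values count as about the same. At B3LYP-D3(BJ)/def2-SVP, in electronic energy, the SMD (solvation model based on density) continuum model of toluene in place of the gas phase moves the barrier, counted from the reactant at its lowest located minimum, by 0.3 kcal/mol: the two values count as about the same.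

Where does the step lead? We note a reaction energy of -10.9 kcal/mol between the minima at the two ends of the path, in electronic energy at B3LYP-D3(BJ)/def2-SVP in the gas phase. We also have a reaction energy of -7.8 kcal/mol between the minima at the two ends of the path, in electronic energy at ωB97M-V/def2-TZVP//B3LYP-D3(BJ)/def2-SVP in the gas phase. Next comes a reaction energy of -0.4 kcal/mol between the separate, relaxed molecules of the two sides, in electronic energy at ωB97M-V/def2-TZVP//B3LYP-D3(BJ)/def2-SVP in the gas phase.

The blind forecast of -3.0 kcal/mol for the reaction energy in electronic energy between the separate, relaxed molecules of the two sides at ωB97M-V/def2-TZVP//B3LYP-D3(BJ)/def2-SVP in the gas phase proved 2.6 kcal/mol too low.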